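Here, class, is your step: `[CH:4](=[CH2:8])[C:7](C)([O:10][c:6]1c2[C@]3([C@@H](c2[cH:1][cH:5][cH:2]1)c1c(CC3)[nH]c2ccc(cc12)OC)O)C>>COc1ccc2[nH]c3CC[C@@]4([C@@H](C5=C4[C:6](=[O:10])[C@@H:2]([CH:5]=[CH:1]5)[CH2:8][CH:4]=[C:7](C)C)c3c2c1)O`. What would you think at a glance? The forecaster thought that this step should be costly because the benzene ring would be given up. What happens here is a Claisen rearrangement of an allyl aryl ether.

Now read the labels with me. O10 joins C6 of the ring to C7, and C7 carries two methyl groups and the vinyl carbons C4 and C8. C2 is the ring carbon beside C6 that bears a hydrogen. In the product, C7-O10 is lost and C8-C2 is a new bond. O10-C6 becomes a double bond, C4-C7 becomes double, and C8-C4 becomes a single bond.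

What did the forecaster make of the groups on C7? The forecaster reasoned that the two methyl groups should weaken C7-O10 and steady positive character at C7. It thought this should lower the barrier. The forecaster judged that a double bond inside the four-membered ring of the product should cost something and offset part of that gain.

And the transition state? The forecaster pictured a dissociative structure resembling a phenoxy and a dimethylallyl fragment. It reasoned that the tertiary carbon C7 should let C7-O10 stretch well beyond a normal single bond. It thought C8-C2 should stay long because the step would give up the benzene ring and would not release much energy, but here it had Hammond's postulate backwards: a less favourable step tends to have a later transition state and a shorter forming bond. It argued further that C8-C2 should be only slightly longer than C7-O10.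

Now turn to the calculation. The origin of both energies and geometries is a neural network potential named OrbMol v2. Barriers count from the path's first minimum, in gas-phase electronic energy.

How high is the climb? The calculation comes out at a barrier of 33.2 kcal/mol. The blind guess of 30.0 kcal/mol for the barrier was 3.2 kcal/mol too low. Next comes a 7.8 kcal/mol reaction energy, between the path's two minima. The barrier rests on a single starting conformer.

How far have the bonds changed at the transition state? The Wiberg bond orders come from GFN2-xTB. For the two bonds drawn as forming and breaking, you read a C7-O10 bond order of 0.27 in the transition structure and a C8-C2 bond order of 0.33. Around the oxygen you find an O10-C6 bond order of 1.44 and a C6-C2 bond order of 1.17. The allyl carbons show a C4-C7 bond order of 1.40 and a C8-C4 bond order of 1.49. Farther round the ring stand a C2-C5 bond order of 1.29 and a C5-C1 bond order of 1.55.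

Now the bond that breaks: the optimised structures give C7-O10 at 1.45 Å at the start of the path and C7-O10 at 2.12 Å at the transition state. The forecast of 2.40 Å for C7-O10 turned out 0.28 Å too long.

And the bond that forms? Here you find a C8-C2 distance of 1.57 Å at the product end and C8-C2 at 2.18 Å at the saddle point. The forecast of 2.50 Å for C8-C2 came out 0.32 Å too long. The potential stands in for ωB97M-V with def2-TZVPD. A correction fitted to DFT on steps of this kind lowered the energy of the saddle point by three tenths of a kcal/mol.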